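Formaldehyde and an imino-substituted methylketene combine as `[H]/N=[CH:6]\[C:7](C)=[C:5]=O.[O:1]=[CH2:8]>>[H]/N=[CH:6]\[C:5](=O)[C:7]1(C)[O:1][CH2:8]1`. How high is the barrier, and what are the four distances C5-C6, C7-C8, C7-O1 and C7-C6 at the transition state? The answer is wanted in the following convention. The RGD1 data set gives the saddle point and the energies: electronic energies at B3LYP-D3/TZVP in the gas phase, each side as the set optimised it, each molecule on its own. Ours, on the set's geometries, are the bond orders (Wiberg, IAO basis) and the IAO charges, at B3LYP-D3(BJ)/def2-SVP. The set assigned the saddle point to this reaction with a trained classifier, and it reports no path followed from it at a DFT level.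

The solution begins with the drawn structures. In the reactant `[H]/N=[CH:6]\[C:7](C)=[C:5]=O`, C7 carries a methyl group, the imine carbon C6 and the ketene carbon C5. In the product `[H]/N=[CH:6]\[C:5](=O)[C:7]1(C)[O:1][CH2:8]1`, C7 is a member of a three-membered ring with O1 and C8, and C6 is bonded to C5, which is now a ketone carbon. Reading the two pictures side by side gives the list of changes. C7-C8 forms and C7-O1 forms, which closes the epoxide on the carbonyl group of `[O:1]=[CH2:8]`. C5-C6 forms and C7-C6 breaks, so the imine group changes its place between neighbouring carbons. C7-C5 drops to a single bond, and C8-O1 drops to a single bond.

Where do the four forming and breaking bonds stand at the saddle point? The optimised structure has C5-C6 at 1.97 Å and C7-C8 at 1.74 Å and C7-O1 at 2.28 Å and C7-C6 at 2.20 Å at the transition state. Which of the two ring bonds has changed further? On this point, at the transition state, C7-C8 is further along than C7-O1; in shares, C7-C8 stands at 65% of its change in bond order at the transition state, and C7-O1 stands at 20% of its change in bond order. How does the shift of the imine group look? For the two bonds to C6, C7-C6 stands at 74% of its change in bond order, and C5-C6 stands at 39% of its change in bond order. What kind of transition state results? On the whole, the four forming and breaking bonds have made 50% of their change in bond order on average, and the transition state is central.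

How high is the saddle point? The calculation finds a barrier of 64.9 kcal/mol above the separate reactants. The balance between the two sides is a reaction energy that comes to -2.5 kcal/mol. The back reaction has a 67.4 kcal/mol reverse barrier above the product.

In short: a barrier of 64.9 kcal/mol above the separate reactants at B3LYP-D3/TZVP; C5-C6 at 1.97 Å and C7-C8 at 1.74 Å and C7-O1 at 2.28 Å and C7-C6 at 2.20 Å at the transition state.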